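Groups on the reacting atoms, read off the drawing: `C[Si](C)(C)[N:3]=[N+:7]=[N-:4].CO[C:1]#[CH:2]>>CO[c:1]1[n:4][n:7][n:3]([Si](C)(C)C)[cH:2]1`. A trimethylsilyl group sits on N3 of the azide, a methoxy group sits on C1 of the alkyne, and C2, the other alkyne carbon, carries a hydrogen. As drawn, from left to right, this step is a 1,3-dipolar cycloaddition of an azide to an alkyne.

Note to self on the azide: the chain runs N3, N7, N4, with silicon on N3 at one end and N4 bearing no substituent at the other. As drawn, N7 carries the positive formal charge, N4 carries the negative one, and N3 carries none. N3-N7 and N7-N4 are both drawn as double bonds. In the alkyne, C2-C1 is drawn as a triple bond, and the methoxy oxygen links C1 to its methyl group.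

Now the pairing, which is easy to swap. The silyl-bearing nitrogen N3 meets the hydrogen-bearing carbon C2: N3-C2 forms. The terminal nitrogen N4 meets the methoxy-bearing carbon C1: N4-C1 forms. That makes two new bonds, and no bond breaks. N7 gets no new partner. At the saddle point, the reacting atoms N3, N7, N4, C1 and C2 form a ring of five atoms.

What is new in the product, `CO[c:1]1[cH:2][n:3]([Si](C)(C)C)[n:7][n:4]1`, is a closed ring of three nitrogens and two carbons, with N3-N7, N7-N4 and C2-C1 now among its bonds. N3 bears the trimethylsilyl group and is bonded to C2, while C1 bears the methoxy group and is bonded to N4.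

Barriers from the separated molecules, in electronic energy, in the gas phase, on geometries optimised at B3LYP-D3(BJ)/def2-SVP. Between B3LYP/def2-SVP and B3LYP-D3(BJ)/def2-SVP this step's barrier moves by -5.7 kcal/mol: from 23.3 kcal/mol to 17.6 kcal/mol. Over 131 steps of the class, computed alike, that change has a median of -6.6 kcal/mol; its middle eight tenths run from -8.0 kcal/mol to -5.2 kcal/mol: this step lies inside that span. In eight of ten or more of these steps the class's median, added to the barrier at B3LYP/def2-SVP, gave the barrier at B3LYP-D3(BJ)/def2-SVP to within 1.4 kcal/mol: on a next step of the class computed alike allow for that much. This step's own sum, 16.7 kcal/mol, misses its barrier at B3LYP-D3(BJ)/def2-SVP by 0.9 kcal/mol: within the allowance; with nothing added the two barriers lie 5.7 kcal/mol apart; this step is one of the 131 steps counted.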